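The forecaster had the structures of this step in hand, together with the bonds that change, and it had no energy and no distance from any calculation. The reaction as drawn is `COc1[cH:4][cH:8][c:2]2OC(=O)/C(=C/CCC)c2c1.F[C:1](F)F>>C1C(=[CH:4][C@@H:8]([C:2]2OC(/C(=C/CCC)C2=1)=O)[C:1](F)(F)F)OC`. In kind, the step is an addition of a small carbon radical to a carbon of a six-membered aromatic ring. The substrate has a six-membered ring carrying a methoxy group, fused to a five-membered lactone ring whose ring oxygen is bonded to C2, and an exocyclic alkene bears a propyl chain. C8 carries a hydrogen and is bonded to C2 and C4, and C1 is the central carbon of the trifluoromethyl radical. The one bond that forms is C8-C1, and none breaks. In the product as drawn, C2-C8 and C8-C4 each drop to a single bond, and C8 bears both its hydrogen and the trifluoromethyl group.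

From these structures the forecaster reasoned that a strongly electrophilic radical and an electron-rich ring would be a polar match. It expected the purely electronic barrier to be very small for that reason. The forecaster reasoned that the addition should release energy because a strong carbon-carbon bond would form and the ring radical would be delocalised. The forecaster expected an early transition state with a long forming bond. The forecaster reasoned that the free energy barrier from separated species would be dominated by the entropy lost when two molecules combine. It thought that soft vibrational modes would offset part of this loss, and it expected the small electronic term to add only slightly to the entropy cost.

Energies are gas-phase free energy (Grimme's treatment of low modes, 298 K, 1 atm), measured from the isolated molecules. OrbMol v2 (a neural network potential) provided the structures and energies.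

Height comes first. The step carries a barrier of 15.2 kcal/mol; the blind guess of 10.0 kcal/mol for the barrier proved 5.2 kcal/mol too low. The step's balance comes to a reaction energy of -11.4 kcal/mol between the isolated, relaxed molecules of the two sides. The path began from one initial conformer.

The geometry comes in three pictures. The ring shows C2-C8 of length 1.37 Å at the reactant end and C8-C4 measuring 1.40 Å at the reactant end of the path. The next picture has a C2-C8 separation of 1.39 Å in the transition structure and C8-C4 measuring 1.42 Å in the transition structure. The remaining picture has C2-C8 measuring 1.48 Å at the path's end and C8-C4 measuring 1.51 Å at the path's product end.

One bond is left to ask about, the one that forms between C8 and C1. The computation yields C8-C1 measuring 1.54 Å at the path's end. Set beside it stands C8-C1 measuring 2.21 Å at the saddle point; the guess of 2.35 Å for C8-C1 lay 0.14 Å too long. The potential aims to copy ωB97M-V/def2-TZVPD. The energy of the separated reactants was raised by four tenths of a kcal/mol, a correction fitted to DFT on steps of this kind.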